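A: The forecaster could see the structures, the bonds that change and the medium, and it saw no number from the calculation. The step as drawn is `Clc1c(cccc1Sc1nc(CO)c(cc1O)N1CCC2(CC1)[C@@H](CCC2)[NH2+:9][C@:5]([O-:3])(Oc1ccccc1)OC(C)(C)C)Cl.[O:7]=[c:2]1[nH:8]cccc1>>C(c1nc(Sc2cccc(c2Cl)Cl)c(O)cc1N1CCC2([C@H]([NH:9][C@:5]([OH:3])(Oc3ccccc3)OC(C)(C)C)CCC2)CC1)O.[OH:7][c:2]1cccc[n:8]1`

B: Which bonds change?

A: O3-H8 and H9-O7 form, and N9-H9 and N8-H8 break. In the substrate C5 bears a tert-butoxy group, a phenoxy group, the negatively charged O3 and the positively charged N9. In the pyridone N8 carries H8, and C2 carries O7.

A: The change drawn is a proton relay by way of 2-pyridone that turns a zwitterionic tetrahedral adduct into the neutral one.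

B: What did the forecaster make of the substrate in the gas phase?

A: It reasoned that the charge-separated substrate would be very poorly stabilised in the gas phase. It expected the alkoxide to be a strong base and the ammonium to be unusually acidic. The forecaster reasoned that neutralising both charges should make the step strongly downhill. It expected an early transition state and a small barrier.

B: What cost did it leave standing?

A: The forecaster assumed that the relay ring would have to tighten around the tetrahedral carbon. It expected a further cost from the pyridone giving up its supposedly preferred tautomer, a mistaken premise, since in the gas phase the hydroxypyridine form is slightly more stable. It expected zero-point loss of the two moving protons to erase part of any electronic barrier.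

B: And the two protons?

A: The forecaster reasoned that the alkoxide would be the stronger driver. It expected N8-H8 to be clearly stretched and short of broken. It expected H9 to stay attached to N9 and to be pushed toward O7, with O7 growing increasingly basic.

B: How large is the barrier?

A: The neural network potential OrbMol v2 provided the energies and structures. Counting starts at the minimum on the reactant side, with gas-phase free energy (low modes treated after Grimme, at 298 K and 1 atm); at the start of the path the molecules form one complex. The step has a 4.4 kcal/mol barrier. The blind guess of 3.0 kcal/mol for the barrier proved 1.4 kcal/mol too low. A single conformer and arrangement of the partners was followed, and a lower one may exist.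

B: And the balance of the step?

A: Its balance is a reaction energy of -0.7 kcal/mol, from start to end of the path, with the products still together as one complex. At this level, and counted from complex to complex, the step is less downhill than the forecaster expected.

B: What do the bonds look like at the saddle point?

A: The bond orders are of Wiberg's kind, taken from GFN2-xTB. Around H8 the saddle point has a bond order of 0.53 for O3-H8 at the saddle point and a bond order of 0.33 for N8-H8. Around H9 it has a bond order of 0.67 for N9-H9 and a bond order of 0.21 for H9-O7. For the two carbon-oxygen bonds it has a bond order of 1.13 for C5-O3 and a bond order of 1.36 for O7-C2.

B: And the lengths around H8?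

A: The reactant has N8-H8 at 1.04 Å at the reactant end, and the saddle point has N8-H8 at 1.38 Å at the saddle. The forecast of 1.30 Å for N8-H8 ended up 0.08 Å too short. On the O3 side the saddle point has O3-H8 of length 1.14 Å in the transition state, and the product has an O3-H8 separation of 0.99 Å at the product end.

B: Around H9?

A: The reactant has N9-H9 of length 1.04 Å at the reactant end of the path, and the saddle point has N9-H9 at 1.12 Å at the saddle. The product has H9-O7 at 0.99 Å in the path's last minimum, and the saddle point has H9-O7 of length 1.46 Å in the transition state. The forecast of 1.40 Å for H9-O7 was 0.06 Å too short. The potential approximates ωB97M-V with def2-TZVPD. To agree with DFT on steps of this kind, the energy of the saddle point was lowered by three tenths of a kcal/mol.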